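`[cH:9]1[c:1]([c:5](C([F:3])(F)F)ccc1)-[n:2]1[n:7]cc2[C@H](CC[CH2:4][c:8]12)NC(c1c(C)non1)=O`

A: Start with the rings. A benzene ring is joined by the single bond N2-C1 to a five-membered ring that holds the adjacent nitrogens N2 and N7. That five-membered ring shares an edge, at C8, with a six-membered carbon ring, and an amide on the six-membered ring carries a methyl-bearing oxadiazole ring. Here it is: `[cH:9]1[c:1]([c:5](C([F:3])(F)F)ccc1)-[n:2]1[n:7]cc2[C@H](CC[CH2:4][c:8]12)NC(c1c(C)non1)=O`

B: Both ends are drawn alike, so what happens along N2-C1?

A: No bond forms or breaks: this is the passage of two linked aromatic rings through one plane.

B: Which atoms stand guard around that axis?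

A: Of the four atoms beside the axis, C5 bears a trifluoromethyl group, C9 bears a hydrogen, C8 belongs to a fused ring and N7 is bare

B: And which pairs meet on the way through?

A: Going through the plane brings C8 past C9 and N7 past C5

B: That leaves the open questions: how far does the bond turn, how tight do those pairs get, and what does the trip cost?

A: OrbMol v2 (a neural network potential) supplied geometries and energies.

B: Take the turn first.

A: The twist about N2-C1 reads 4° at the top, against about 85° at the outset and about 90° at the finish. At the top the torsion C8-N2-C1-C5 comes to -175°.

B: H4 sits on the ring carbon bonded to C8, and H9 sits on C9. How tight does that pair get?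

A: Where C8 passes C9, H4···H9 closes to 1.87 Å at the top. The potential imitates ωB97M-V in def2-TZVPD.

B: And on the other side, with F3 among the fluorines?

A: Where N7 passes C5, N7···F3 closes to 2.63 Å at the top.

B: Does the axis stretch, or does the angle at C1 open?

A: N2-C1 is 1.42 Å at all three points. At the outset the angle N2-C1-C5 is 121°, at the top 124°, at the finish 121°.

B: Now the energy.

A: Values are gas-phase electronic energy, counted from the first minimum. The passage demands a 10.7 kcal/mol barrier. One starting conformer stands behind the barrier.

B: How do the two ends compare?

A: End minus start comes to 0.2 kcal/mol, and the two count as level.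

B: Does the other passage enter into this?

A: Only this passage was computed, not the one that brings C8 past C5.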